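`N#C[C:4]1=[CH:1][CH:7]=[CH:3]C1.O=[N+]([O-])[C:9]#[C:2]C(F)(F)F>>N#C[C@:4]12C[C@H:3]([CH:7]=[CH:1]1)[C:9]([N+](=O)[O-])=[C:2]2C(F)(F)F`

`Cl[C:4]1=[CH:1][CH:7]=[CH:3]C1.O=[N+]([O-])[C:9]#[C:2]C(F)(F)F>>O=[N+]([O-])[C:9]1=[C:2](C(F)(F)F)[C@:4]2(Cl)C[C@H:3]1[CH:7]=[CH:1]2`

The pair shown is made of two reactions of a single class: each time, from left to right as drawn, a Diels-Alder reaction with an alkyne as the dienophile.

Both reactions have the same alkyne on the left-hand side: its triple bond C2-C9 bears a nitro group on C9 and a trifluoromethyl group on C2. Its partner in each case is a five-membered carbon ring with the drawn double bonds C4-C1 and C7-C3, and with one methylene carbon linking C3 to C4. On the right-hand side of each reaction stands one bicyclic molecule. It has two bonds that the left-hand side does not have: C4-C2 forms and C3-C9 forms. These close a six-membered ring of C4, C1, C7, C3, C9 and C2, and the methylene carbon remains as a one-atom bridge between C4 and C3. No link between two atoms is gone. The triple bond C2-C9 drops to a double bond, C4-C1 and C7-C3 drop to single bonds, and C1-C7 rises to a double bond. The one group that is changed stands on C4: a cyano group in the cyano member, a chlorine atom in the chloro member. It is thus bonded directly to an atom whose bonds change. On the left-hand side, C4 is a doubly bonded ring carbon; on the right-hand side, it is a saturated carbon bonded to the changed group, C1, C2 and the methylene carbon. C3, the other ring atom that gains a new bond, is reached from C4 through the methylene carbon.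

The four numbers rest on the structures optimised at B3LYP-D3(BJ)/def2-SVP; a reaction energy is, for both members, the difference between the separate, relaxed molecules of the two sides, left-hand side subtracted from right-hand side; which member has the lower, that is the more negative, reaction energy is said only for differences above 1.0 kcal/mol; the reaction energies compared are electronic ones, for the gas phase.

At M06-2X/def2-TZVP, -46.5 kcal/mol is computed as the reaction energy of the cyano member, -51.8 kcal/mol as that of the chloro member: a difference of 5.3 kcal/mol, and the chloro member lies lower.

At ωB97M-V/def2-TZVP the reaction energy of the cyano member is -51.2 kcal/mol and that of the chloro member -56.3 kcal/mol, so that the chloro member lies 5.1 kcal/mol lower.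

The difference, the chloro member's reaction energy less the cyano member's, is what a formal exchange would cost or give: the chloro member's reaction forwards together with the cyano member's backwards.

The shifts from M06-2X/def2-TZVP to ωB97M-V/def2-TZVP are -4.7 kcal/mol (the cyano member) and -4.5 kcal/mol (the chloro member): the difference goes from -5.3 kcal/mol to -5.1 kcal/mol, a change of 0.2 kcal/mol.

For this class the count runs over 112 pairs, which draw on 157 reactions: signs aside, the median is 3.9 kcal/mol for a reaction energy's shift and 0.2 kcal/mol for a difference's change, and 0.5 kcal/mol bounds the change in eight pairs out of ten; 89 pairs can be ranked at M06-2X/def2-TZVP, and at ωB97M-V/def2-TZVP the ranking is unchanged in 83, reversed in none and lost, as too close, in 6; the pairs counted for the class include this pair.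

In the case of one more pair from this class, the difference at ωB97M-V/def2-TZVP can be put equal to the one at M06-2X/def2-TZVP, a rule that is off by 0.5 kcal/mol or less eight times out of ten; the ranking is kept in 83 of 89 ranked pairs; single reaction energies are shifted at least twice as much, 3.9 kcal/mol against 0.2 kcal/mol in the median; the counts compare one setting with the other and give no verdict on either level.

The rule, applied to this pair, misses by 0.2 kcal/mol, within the 0.5 kcal/mol allowed; the chloro member stays the lower member, at M06-2X/def2-TZVP and at ωB97M-V/def2-TZVP.

How often such an estimate holds was counted on some computed cases of the class; for further cases it may hold less often.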